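The labels in `C[C:4](N)=[O:3].C[CH:5](N)[CH:1](N)[OH:6]>>N[CH:1]=[O:6].C[C:4](N)([OH:3])[CH:5](C)N` name the bonds that have to be made and broken: C5-C4 and H6-O3 are made, C1-C5 and O6-H6 are broken. What changes in this step is this: a carbon-carbon bond forms, a hydrogen-oxygen bond forms, a carbon-carbon bond breaks, a hydrogen-oxygen bond breaks, a carbon-oxygen single bond becomes a double bond and a carbon-oxygen double bond becomes a single bond; the class of this step holds steps that start from two molecules, taken from a public data set and computed anew, that share one pattern of such changes with it. In the steps of one class the same bonds change and the same ones share an atom; the members have at most 10 non-hydrogen atoms. The first molecule is acetamide, `C[C:4](N)=[O:3]`, and its carbonyl carbon C4 carries a methyl group, an amino group and the double-bonded oxygen O3. The second molecule is a three-carbon amino alcohol, `C[CH:5](N)[CH:1](N)[OH:6]`, with an amino group on each of two neighbouring carbons. Its end carbon C1 carries an amino group, a hydrogen and the hydroxyl group O6-H6, and it is joined to C5. C5 carries a methyl group, an amino group and a hydrogen. Both oxygens sit on reacting carbons, O3 on C4 and O6 on C1, and C5 is the one reacting carbon with no oxygen on it. C5 passes from C1 to C4, and the hydroxyl hydrogen H6 passes from O6 to O3. C1-O6 rises to a double bond, and C4-O3 drops to a single bond. At the saddle point the reacting atoms form a ring of six atoms: three carbons, two oxygens and H6. One product is formamide, `N[CH:1]=[O:6]`, with C1 now a carbonyl carbon. The other product is `C[C:4](N)([OH:3])[CH:5](C)N`, whose new C5-C4 bond leaves C4 bearing a methyl group, an amino group, a hydroxyl group and C5. Barriers from the separated molecules, in electronic energy, in the gas phase, on geometries optimised at B3LYP-D3(BJ)/def2-SVP. +14.5 kcal/mol: by so much this step's barrier moves from B3LYP-D3(BJ)/def2-SVP, 54.8 kcal/mol, to ωB97M-V/def2-TZVP, 69.3 kcal/mol. The 119 steps of its class computed alike show +9.9 kcal/mol in the median for that change, eight of ten between +7.4 kcal/mol and +12.7 kcal/mol: this step lies over the upper end of that span. For a next step of this class computed alike: add the class's median to the barrier at B3LYP-D3(BJ)/def2-SVP and allow for 2.8 kcal/mol: in eight of ten or more of these steps the sum lay that near the barrier at ωB97M-V/def2-TZVP. Left as it stands, this step's 54.8 kcal/mol at B3LYP-D3(BJ)/def2-SVP lies 14.5 kcal/mol from its barrier at ωB97M-V/def2-TZVP; with the median added the sum reads 64.7 kcal/mol and misses by 4.6 kcal/mol: outside the allowance. This step is itself among the 119 steps counted.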